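The reactant `C[Si](C)(C)c1ccc(-[c:7]2[n:1][s:8][c:6](=O)[o:4]2)cc1` carries a trimethylsilyl group on a benzene ring, and para to the silicon stands a five-membered heterocycle made of two carbons, one nitrogen, one sulfur and one oxygen. The aryl group is bonded to C7, whose ring neighbours are N1 and O4. N1 is joined to S8, and S8 to C6; C6 bears a carbonyl oxygen and is bonded to O4 as well. The products as drawn are `C[Si](C)(C)c1ccc([C:7]#[N+:1][S-:8])cc1` and `O=[C:6]=[O:4]`. Comparing the two sides, C7-O4 breaks and S8-C6 breaks, so the ring comes apart into two fragments. Carbon dioxide takes C6, O4 and the carbonyl oxygen, and C6-O4 rises to a double bond. The other fragment keeps the aryl group on C7; there C7 and N1 are joined by a triple bond, N1 carries a formal positive charge and S8 a formal negative one.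

How high is the saddle point on the way from the ring to the two fragments? And does one number describe that height, or does the answer vary with the kind of energy quoted? A height needs a convention: what follows is electronic energy at ωB97M-V/def2-TZVP on geometries from B3LYP-D3(BJ)/def2-SVP in the gas phase wherever nothing else is named, with each barrier counted from the reactant at its lowest located minimum. This fragmentation then has a barrier of 41.2 kcal/mol in electronic energy above the reactant at its lowest located minimum at ωB97M-V/def2-TZVP//B3LYP-D3(BJ)/def2-SVP in the gas phase.

Every figure that comes next belongs to this one saddle point and this one reactant minimum, and what varies from figure to figure is the kind of energy. The first rung of the ladder is zero-point energy. Here the fragmentation has a barrier of 39.1 kcal/mol in electronic energy with zero-point energy above the reactant at its lowest located minimum at ωB97M-V/def2-TZVP//B3LYP-D3(BJ)/def2-SVP in the gas phase. Seen as a shift, going from electronic energy to electronic energy with zero-point energy at B3LYP-D3(BJ)/def2-SVP in the gas phase lowers the barrier, counted from the reactant at its lowest located minimum, by 2.1 kcal/mol.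

Enthalpy is the next rung. The same step shows a barrier of 39.7 kcal/mol in enthalpy above the reactant at its lowest located minimum at ωB97M-V/def2-TZVP//B3LYP-D3(BJ)/def2-SVP in the gas phase. As a shift, going from electronic energy to enthalpy at B3LYP-D3(BJ)/def2-SVP in the gas phase lowers the barrier, counted from the reactant at its lowest located minimum, by 1.5 kcal/mol.

Free energy comes next, with all vibrations treated as harmonic, and the step shows a barrier of 37.8 kcal/mol in free energy (harmonic, 1 atm) above the reactant at its lowest located minimum at ωB97M-V/def2-TZVP//B3LYP-D3(BJ)/def2-SVP in the gas phase. The low modes are the next choice, and their treatment after Grimme gives the fragmentation a barrier of 38.3 kcal/mol in free energy (low modes after Grimme, 1 atm) above the reactant at its lowest located minimum at ωB97M-V/def2-TZVP//B3LYP-D3(BJ)/def2-SVP in the gas phase.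

The standard state of a free energy fixes the reference to which each species is referred, a set pressure for a gas and a set molar concentration for a dissolved species. On the concentration reference, the harmonic treatment gives a barrier of 37.8 kcal/mol in free energy (harmonic, 1 M) above the reactant at its lowest located minimum at ωB97M-V/def2-TZVP//B3LYP-D3(BJ)/def2-SVP in the gas phase. With the low modes after Grimme on that reference, the fragmentation has a barrier of 38.3 kcal/mol in free energy (low modes after Grimme, 1 M) above the reactant at its lowest located minimum at ωB97M-V/def2-TZVP//B3LYP-D3(BJ)/def2-SVP in the gas phase.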